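Notes to self on `Cl[c:9]1o[cH:1][cH:6][cH:3]1.COC(=O)[C:4](F)=[CH2:7]>>COC(=O)[C@:4]1(F)[C@H:1]2O[C@:9](Cl)([CH:3]=[CH:6]2)[CH2:7]1`. Start with what is drawn. The diene is `Cl[c:9]1[cH:3][cH:6][cH:1]o1`, a five-membered ring with one oxygen. C9 carries the chlorine and is bonded to the ring oxygen; C1, the other carbon next to that oxygen, carries only a hydrogen. The alkene partner is `[CH2:7]=[C:4](F)C(=O)OC`: C4 bears both the fluorine and the methyl ester group, and C7 is a plain methylene end. C9-C7 forms and C1-C4 forms, so the product `COC(=O)[C@@]1(F)C[C@@]2(Cl)C=C[C@@H]1O2` is a bicycle bridged by the oxygen. At the transition state the reacting atoms make a ring of six atoms, endo, with the ester carbonyl group s-cis to the reacting C4-C7 double bond.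

Before any number, the blind estimate. The forecaster reasoned that the furan ring should be a reluctant diene, since it would give up its cyclic stabilisation on adding. It thought the chlorine would help only weakly. The forecaster judged that the ester should activate the alkene, while the fluorine was expected to make bending C4 costly. For the reaction energy the forecaster argued that turning two pi bonds into two sigma bonds should release energy, but that the lost ring stabilisation would eat into it.

Convention for what comes next: the level is ωB97M-V/def2-TZVP//B3LYP-D3(BJ)/def2-SVP in the gas phase and the energies are given in electronic energy, unless something else is named; a barrier is counted from the separated molecules. For this saddle point the calculation gives a 19.7 kcal/mol barrier in electronic energy above the separated molecules at ωB97M-V/def2-TZVP//B3LYP-D3(BJ)/def2-SVP in the gas phase. The blind forecast of 19.5 kcal/mol for the barrier in electronic energy above the separated molecules at ωB97M-V/def2-TZVP//B3LYP-D3(BJ)/def2-SVP in the gas phase lies 0.2 kcal/mol under the calculated value and counts as a hit. On the energy of the adduct, the blind forecast of -14.0 kcal/mol for the reaction energy in electronic energy between the separate, relaxed molecules of the two sides at ωB97M-V/def2-TZVP//B3LYP-D3(BJ)/def2-SVP in the gas phase lies 3.0 kcal/mol over the calculated value.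

Now the starting point of the count. With the other zero the same saddle point has a 24.7 kcal/mol barrier in electronic energy above the complex of the two partners at ωB97M-V/def2-TZVP//B3LYP-D3(BJ)/def2-SVP in the gas phase.

Then the level, geometries fixed: with the saddle point and the minima on both sides kept as optimised at B3LYP-D3(BJ)/def2-SVP, the barrier in electronic energy above the separated molecules in the gas phase comes to 16.1 kcal/mol at B3LYP-D3(BJ)/def2-SVP, 15.2 kcal/mol at B3LYP-D3(BJ)/6-31G(d), 12.9 kcal/mol at PBE0-D3(BJ)/def2-SVP, 19.9 kcal/mol at ωB97X-D/6-311+G(d,p) and 19.7 kcal/mol at ωB97M-V/def2-TZVP. Shifts one by one: set against B3LYP-D3(BJ)/def2-SVP, B3LYP-D3(BJ)/6-31G(d)//B3LYP-D3(BJ)/def2-SVP moves the barrier, counted from the separated molecules, by 0.8 kcal/mol, which counts as about the same, both in electronic energy in the gas phase. Changing the functional, set against B3LYP-D3(BJ)/def2-SVP, PBE0-D3(BJ)/def2-SVP//B3LYP-D3(BJ)/def2-SVP lowers the barrier, counted from the separated molecules, by 3.2 kcal/mol, both in electronic energy in the gas phase. Finally, set against B3LYP-D3(BJ)/def2-SVP, ωB97X-D/6-311+G(d,p)//B3LYP-D3(BJ)/def2-SVP raises the barrier, counted from the separated molecules, by 3.9 kcal/mol, both in electronic energy in the gas phase.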